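`C[C:8](C)=[S+:7][O-:5].CC/[CH:9]=[CH:4]/C=O`

Which groups sit on the reacting atoms? C8 carries two methyl groups and a double bond to S7, and S7 carries O5. The drawing puts a positive charge on S7 and a negative charge on O5. In the partner, a double bond joins C4 to C9. C4 carries the aldehyde group and C9 carries the ethyl group.

What must change between the two sides? The step as drawn is `C[C:8](C)=[S+:7][O-:5].CC/[CH:9]=[CH:4]/C=O>>CC[C@@H:9]1[O:5][S:7][C:8](C)(C)[C@H:4]1C=O`. C8-C4 forms and O5-C9 forms. C8-S7 drops to a single bond and C4-C9 drops to a single bond. S7 stays bonded to both C8 and O5, and the product holds a ring of five atoms. The aldehyde group, the ethyl group and the two methyl groups all stay outside that ring. The step drawn here, read from left to right, is a 1,3-dipolar cycloaddition of a sulfine (a thiocarbonyl oxide) to an alkene. The transition state in question is the exo one, with the aldehyde carbonyl s-trans to the C4-C9 double bond and the reacting atoms in a ring of five.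

What should this cost? The forecaster reasoned that the two methyl groups on C8 would push the barrier up at the forming carbon-carbon bond. The ethyl group on C9 was expected to add a little more. The forecaster assumed that only the primary bond-forming overlaps would hold the saddle point together.

And what should the step release? The forecaster reasoned that a carbon-carbon pi bond and a weak carbon-sulfur pi bond would be exchanged for a carbon-carbon sigma bond and a carbon-oxygen sigma bond. The loss of the charge separation in the sulfine should also help. The new ring and the weak sulfur-oxygen single bond left in the product should temper the gain.

How high is the saddle point, then? What follows is electronic energy at ωB97M-V/def2-TZVP on geometries from B3LYP-D3(BJ)/def2-SVP in the gas phase wherever nothing else is named, with each barrier counted from the separated molecules. For this exo, s-trans path the calculation arrives at a 19.4 kcal/mol barrier in electronic energy above the separated molecules at ωB97M-V/def2-TZVP//B3LYP-D3(BJ)/def2-SVP in the gas phase. The blind forecast of 19.0 kcal/mol for the barrier in electronic energy above the separated molecules at ωB97M-V/def2-TZVP//B3LYP-D3(BJ)/def2-SVP in the gas phase lies 0.4 kcal/mol under the calculated value and counts as a hit.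

What do other levels make of the same geometries? The barrier in electronic energy above the separated molecules in the gas phase, always with the saddle point and the minima on both sides as optimised at B3LYP-D3(BJ)/def2-SVP, comes to 8.2 kcal/mol at B3LYP-D3(BJ)/def2-SVP, 10.0 kcal/mol at M06-2X/6-31G(d), 19.3 kcal/mol at M06-2X/def2-TZVP, 17.2 kcal/mol at PBE0-D3(BJ)/def2-TZVP and 19.4 kcal/mol at ωB97M-V/def2-TZVP. Each of these can be set against the level that supplied the geometries. With the small basis, going from B3LYP-D3(BJ)/def2-SVP to M06-2X/6-31G(d)//B3LYP-D3(BJ)/def2-SVP, in electronic energy in the gas phase, raises the barrier, counted from the separated molecules, by 1.9 kcal/mol. The same functional with the large basis is the next case: going from B3LYP-D3(BJ)/def2-SVP to M06-2X/def2-TZVP//B3LYP-D3(BJ)/def2-SVP, in electronic energy in the gas phase, raises the barrier, counted from the separated molecules, by 11.1 kcal/mol. The remaining comparison is this one: going from B3LYP-D3(BJ)/def2-SVP to PBE0-D3(BJ)/def2-TZVP//B3LYP-D3(BJ)/def2-SVP, in electronic energy in the gas phase, raises the barrier, counted from the separated molecules, by 9.1 kcal/mol.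

Where does the step lead? The step delivers a -27.8 kcal/mol reaction energy in electronic energy between the separate, relaxed molecules of the two sides at ωB97M-V/def2-TZVP//B3LYP-D3(BJ)/def2-SVP in the gas phase. The blind forecast of -24.0 kcal/mol for the reaction energy in electronic energy between the separate, relaxed molecules of the two sides at ωB97M-V/def2-TZVP//B3LYP-D3(BJ)/def2-SVP in the gas phase lies 3.8 kcal/mol over the calculated value. The path also has a -20.9 kcal/mol reaction energy in electronic energy between the minima at the two ends of the path at ωB97M-V/def2-TZVP//B3LYP-D3(BJ)/def2-SVP in the gas phase. Its geometries come with a -22.8 kcal/mol reaction energy in electronic energy between the minima at the two ends of the path at B3LYP-D3(BJ)/def2-SVP in the gas phase.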